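Look at the groups around the ring in `C[C@:4]1([CH:1]=O)[CH:9]=[CH:8][CH:7]=[C:3]1c1ccc(Cl)cc1>>C[C:4]1=[CH:9][CH:8]=[CH:7][C@@:3]1(c1ccc(Cl)cc1)[CH:1]=O`: C4 carries a methyl group and a formyl group whose carbon is C1, and its ring neighbour C3 carries a phenyl ring with chlorine in the para position. The step drawn here, read from left to right, is a [1,5]-sigmatropic shift of an acyl group around a cyclopentadiene ring.

What is the reactant, then? It is a five-membered carbon ring made up of C3, C4, C7, C8 and C9. C4 is its one saturated ring carbon, bonded to C1, the methyl carbon, C3 and C9. The other four ring atoms form the diene: double bonds C3-C7 and C8-C9, joined by the single bond C7-C8. C7, C8 and C9 each bear one hydrogen, and C3 holds the aryl group in place of a hydrogen. The reactant is drawn as one enantiomer, with its stereocentre at C4.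

Which bonds have to change? Start with the formyl group: C1-C4 breaks and C1-C3 forms. C1 keeps its oxygen and its hydrogen, so the group travels intact from one ring carbon to its neighbour. And what do the ring's double bonds do? C3-C7 drops to a single bond, C8-C9 drops to a single bond, C7-C8 rises to a double bond, and C4-C9 rises to a double bond.

What is new in the product? C3 is now the saturated ring carbon and the stereocentre, bearing both the formyl group and the aryl ring, while C4 is a doubly bonded ring carbon that bears the methyl group alone.

Geometries from B3LYP-D3(BJ)/def2-SVP; on them electronic energies in the gas phase, barriers from the reactant at its lowest located minimum. This step's barrier is 17.0 kcal/mol at B3LYP-D3(BJ)/def2-SVP and 17.0 kcal/mol at ωB97M-V/def2-TZVP: it moves by 0.0 kcal/mol. That move has a median of +2.2 kcal/mol in its class (136 steps computed alike) and runs from 0.0 kcal/mol to +3.3 kcal/mol in eight of ten: this step lies at the lower edge of that span. For a next step of this class computed alike: add the class's median to the barrier at B3LYP-D3(BJ)/def2-SVP and allow for 2.2 kcal/mol: in eight of ten or more of these steps the sum lay that near the barrier at ωB97M-V/def2-TZVP. This step's own sum, 19.2 kcal/mol, misses its barrier at ωB97M-V/def2-TZVP by 2.2 kcal/mol: within the allowance; with nothing added the two barriers lie 0.0 kcal/mol apart; this step is itself among the 136 steps counted.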